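`CC(C)(C)Oc1ccc[c:2](-[c:9]2[n:5][o:7][c:1](=O)[o:3]2)c1`

Start at C2, a carbon of the benzene ring. A tert-butoxy group stands meta to it on that ring, joined through its ether oxygen. The other substituent on the benzene ring is a five-membered ring. Its atoms are C9, N5, O7, C1 and O3, and C9 is the one attached to C2. Inside that ring C9 is bonded to N5 and O3, N5 to O7, and C1 to both O7 and O3. C1 also holds a carbonyl oxygen outside the ring, and N5 has no substituent beyond its two ring neighbours. The step as drawn is `CC(C)(C)Oc1ccc[c:2](-[c:9]2[n:5][o:7][c:1](=O)[o:3]2)c1>>CC(C)(C)Oc1ccc[c:2]([N:5]=[C:9]=[O:3])c1.O=[C:1]=[O:7]`. The step drawn here, read from left to right, is a loss of carbon dioxide from a dioxazolone to an isocyanate (the Lossen type).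

Laying the two sides next to each other gives the bond changes. C2-N5 forms. C2-C9 breaks, N5-O7 breaks and C1-O3 breaks. The aryl carbon C2 therefore moves from C9 onto N5. The five-membered ring opens in two places, and its atoms leave as two molecules: N5, C9 and O3 stay on the aryl group as the isocyanate, and C1 and O7 go off with the carbonyl oxygen as carbon dioxide. C9-O3 rises to a double bond, and O7-C1 rises to a double bond. That leaves the path itself to settle: where its highest point lies, how high that is, and how the four bonds share out their change.

Two conventions come in here. The bond orders are of Wiberg's kind, in the IAO basis and the charges are IAO charges. Unless something else is named, an energy here is an electronic energy at B3LYP-D3(BJ)/def2-SVP in the gas phase, and a barrier is counted from the minimum at the reactant end of the path.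

Where on the path does the transition state lie? The transition state lies at 36% of the stretch of the path in which the bonds change. The atoms to watch at that place are N5, with its partners O7 and C2, and C1, with its partner O3. In the calculation, at 36% of the stretch of the path in which the bonds change the electronic energy at B3LYP-D3(BJ)/def2-SVP in the gas phase is 41.8 kcal/mol above the minimum at the reactant end of the path, with C2-N5 at 2.15 Å (bond order 0.17), C2-C9 at 1.53 Å (0.85), N5-O7 at 1.96 Å (0.33), C1-O3 at 2.11 Å (0.21).

How high is this saddle point? The climb comes out as a barrier in electronic energy above the minimum at the reactant end of the path at B3LYP-D3(BJ)/def2-SVP in the gas phase that comes to 41.8 kcal/mol, and beside it stands a barrier in electronic energy above the minimum at the reactant end of the path at ωB97M-V/def2-TZVP//B3LYP-D3(BJ)/def2-SVP in the gas phase that comes to 44.9 kcal/mol.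

How far have the four bonds come at the transition state? The four forming and breaking bonds have made 45% of their change in bond order at the transition state, on average: by that measure (under 40% early, over 60% late) it is central; where it lies on the way, in per cent of the stretch, is another measure.

Do they change together or one after the other? Along the path C1-O3 changes before C2-N5, and along the path C2-C9 lags behind N5-O7. Along the path the bonds change in one stage.

What has become of C2-N5 and C2-C9 near the close of the stretch? At 97% of the stretch of the path in which the bonds change the electronic energy at B3LYP-D3(BJ)/def2-SVP in the gas phase is 14.8 kcal/mol below the minimum at the reactant end of the path, with C2-N5 at 1.46 Å (bond order 0.92), C2-C9 at 2.03 Å (0.09), N5-O7 at 2.74 Å (0.00), C1-O3 at 2.56 Å (0.01). The point at 97% of that stretch is not the path's end: its energy stands 31.5 kcal/mol above the minimum at the product end of the path. The step comes with a -46.3 kcal/mol reaction energy in electronic energy between the minima at the two ends of the path at B3LYP-D3(BJ)/def2-SVP in the gas phase.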